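`C[C@@H:4]1[CH2:1][C:7](c2c(F)c(F)c(F)c(F)c2F)=[N:8]1>>C/[CH:4]=[N:8]/[C:7](c1c(F)c(F)c(F)c(F)c1F)=[CH2:1]`

`C[Si](C)(C)[C:7]1=[N:8][C@@H:4](C)[CH2:1]1>>C[Si](C)(C)[C:7](=[CH2:1])/[N:8]=[CH:4]/C`

As drawn, from left to right, either reaction is a four-electron ring opening of a 1-azetine.

Both the pentafluorophenyl member and the trimethylsilyl member start from the same kind of small ring: four members, three of them carbon and one nitrogen, with a carbon-nitrogen double bond inside it. Walk round the ring and the atoms match in both. C1 is a plain methylene carbon. C4 carries a methyl group and one hydrogen, and it is bonded to C1 and N8. N8 is the ring nitrogen, double-bonded to C7, and C7 is bonded to C1 as well.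

The bond changes are also shared. C1-C4 breaks, and no new bond forms between atoms that were apart, so the ring opens into a chain. C1-C7 rises to a double bond, N8-C4 rises to a double bond, and C7-N8 drops to a single bond.

The one thing changed is the group on C7. In the pentafluorophenyl member it is a benzene ring with five fluorines, attached through a ring carbon. In the trimethylsilyl member it is a silicon atom with three methyl groups, attached through the silicon. Either way the group sits directly on a reacting atom, one with two bonds that change, and C7 is next to C1, one end of the bond that breaks. Each product is an open chain with the group still on C7, a methylene end at C1 and the methyl group on C4 at the other end.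

Every barrier below is computed at B3LYP-D3(BJ)/def2-SVP in the gas phase; at 1.0 kcal/mol or less a gap counts as too close to call; the geometries come from B3LYP-D3(BJ)/def2-SVP for both kinds of energy, the harmonic frequencies from the same level; the zero of both barriers is the reactant at its lowest located minimum; a free energy here means 298.15 K and an ideal gas at 1 atm for every molecule. In electronic energy, the pentafluorophenyl member has a barrier of 32.6 kcal/mol and the trimethylsilyl member one of 31.5 kcal/mol; between the two lies a gap of 1.1 kcal/mol, the trimethylsilyl member being the lower. The pentafluorophenyl member's barrier stands at 30.2 kcal/mol and the trimethylsilyl member's at 30.2 kcal/mol in free energy: the two are the same to the tenth, too close to call. With the change of the kind of energy the pentafluorophenyl member's barrier moves by -2.4 kcal/mol and the trimethylsilyl member's by -1.3 kcal/mol; the gap between the two, counted as the trimethylsilyl member's barrier less the pentafluorophenyl member's, changes from -1.1 kcal/mol to 0.0 kcal/mol, by 1.1 kcal/mol. With 399 pairs of 336 reactions of this class counted, 1.6 kcal/mol is the median size of a barrier's move and 0.3 kcal/mol that of a gap's; eight of ten gaps move by 0.7 kcal/mol or less; 266 of the pairs have a gap that is called in electronic energy: in free energy the order is kept in 251 of these, turned round in none and too close to call in 15; this pair is one of those counted. If a further pair of this class is in question, the gap in electronic energy carries over to free energy as it is, within 0.7 kcal/mol in eight cases of ten; against a gap's 0.3 kcal/mol, a barrier's own median move is 1.6 kcal/mol: twice as much or more; these numbers are on the change of the kind of energy alone, not on how true the harmonic treatment is. With 1.1 kcal/mol, the move of this pair's gap lies beyond the 0.7 kcal/mol that eight of ten keep; the order of the two is called in electronic energy and too close to call in free energy.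

How often such an estimate holds was counted on some computed cases of the class; for further cases it may hold less often.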